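The ring of `O=C([C:1]1=[CH:6][CH2:7]O[CH2:5]1)C(F)(F)F` has five members, one of them oxygen. The two hydrogens that leave, H5 on C5 and H7 on C7, stand on the two saturated ring carbons, and both of these carbons are bonded to the ring oxygen. C5 is also bonded to C1, which carries the trifluoroacetyl group. C7 is also bonded to C6, which carries one hydrogen, and C1 and C6 share the drawn double bond. As drawn, from left to right, this step is a loss of dihydrogen from a five-membered ring (a 1,4-elimination across the ring). The new bond is H7-H5, while C5-H5 and H7-C7 break. C7-C6 and C1-C5 rise to double bonds, and C6-C1 drops to a single bond. The product side consists of `O=C(c1ccoc1)C(F)(F)F` and dihydrogen.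

The forecaster reasoned that the two carbon-hydrogen bonds would have to stretch far before the bond between the hydrogens had formed. It reasoned that the two hydrogens would also have to approach closely from positions that start far apart. It concluded that this cyclic transfer should carry an intrinsic cost. The trifluoroacetyl group was expected to have a modest effect on the barrier, since it would touch neither leaving hydrogen. The forecaster judged that the gain from forming the aromatic ring should be moderate and should have to pay for trading two carbon-hydrogen bonds for one bond between hydrogens. It concluded that the step should cost energy overall and that conjugation of the carbonyl with the ring should trim that cost a little.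

For the numbers, energies are given in electronic energy at ωB97M-V/def2-TZVP//B3LYP-D3(BJ)/def2-SVP in the gas phase, unless something else is named, and a barrier is counted from the reactant at its lowest located minimum. The climb to the saddle point comes to a barrier of 53.8 kcal/mol in electronic energy above the reactant at its lowest located minimum at ωB97M-V/def2-TZVP//B3LYP-D3(BJ)/def2-SVP in the gas phase. The blind forecast of 52.0 kcal/mol for the barrier in electronic energy above the reactant at its lowest located minimum at ωB97M-V/def2-TZVP//B3LYP-D3(BJ)/def2-SVP in the gas phase lies 1.8 kcal/mol under the calculated value and counts as a hit. The energy of the whole step is next, and the calculation assigns it a 13.1 kcal/mol reaction energy in electronic energy between the separate, relaxed molecules of the two sides at ωB97M-V/def2-TZVP//B3LYP-D3(BJ)/def2-SVP in the gas phase. The blind forecast of 12.0 kcal/mol for the reaction energy in electronic energy between the separate, relaxed molecules of the two sides at ωB97M-V/def2-TZVP//B3LYP-D3(BJ)/def2-SVP in the gas phase lies 1.1 kcal/mol under the calculated value and counts as a hit.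

The same stationary points can be taken through several levels of theory. With the saddle point and the minima on both sides kept as optimised at B3LYP-D3(BJ)/def2-SVP, the barrier in electronic energy above the reactant at its lowest located minimum in the gas phase comes to 50.8 kcal/mol at B3LYP-D3(BJ)/def2-SVP, 52.7 kcal/mol at B3LYP-D3(BJ)/def2-TZVP, 55.5 kcal/mol at M06-2X/6-311+G(d,p), 50.9 kcal/mol at PBE0-D3(BJ)/def2-TZVP and 53.8 kcal/mol at ωB97M-V/def2-TZVP. Each of these values can then be held against the level of the geometry itself. In the first comparison, set against B3LYP-D3(BJ)/def2-SVP, B3LYP-D3(BJ)/def2-TZVP//B3LYP-D3(BJ)/def2-SVP raises the barrier, counted from the reactant at its lowest located minimum, by 1.9 kcal/mol, both in electronic energy in the gas phase. In the second, set against B3LYP-D3(BJ)/def2-SVP, M06-2X/6-311+G(d,p)//B3LYP-D3(BJ)/def2-SVP raises the barrier, counted from the reactant at its lowest located minimum, by 4.7 kcal/mol, both in electronic energy in the gas phase. In the third, set against B3LYP-D3(BJ)/def2-SVP, PBE0-D3(BJ)/def2-TZVP//B3LYP-D3(BJ)/def2-SVP moves the barrier, counted from the reactant at its lowest located minimum, by 0.0 kcal/mol, which counts as about the same, both in electronic energy in the gas phase.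

The medium comes last, with two continuum models for each of two solvents. Going from the gas phase to a conductor-like polarizable continuum model of acetonitrile at B3LYP-D3(BJ)/def2-SVP, in electronic energy, moves the barrier, counted from the reactant at its lowest located minimum, by 0.7 kcal/mol, which counts as about the same. With the second model of that solvent, going from the gas phase to the SMD (solvation model based on density) continuum model of acetonitrile at B3LYP-D3(BJ)/def2-SVP, in electronic energy, moves the barrier, counted from the reactant at its lowest located minimum, by 0.8 kcal/mol, which counts as about the same. The other solvent comes next. Going from the gas phase to a conductor-like polarizable continuum model of toluene at B3LYP-D3(BJ)/def2-SVP, in electronic energy, moves the barrier, counted from the reactant at its lowest located minimum, by 0.4 kcal/mol, which counts as about the same. With its second model, going from the gas phase to the SMD (solvation model based on density) continuum model of toluene at B3LYP-D3(BJ)/def2-SVP, in electronic energy, moves the barrier, counted from the reactant at its lowest located minimum, by 0.6 kcal/mol, which counts as about the same.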